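I start with what sits where. In `Fc1cc(F)cc([C:2]([CH:4]=[C:9]=[O:1])=[O:7])c1` the difluorophenyl ring sits on C2, and C2 also carries the ketone oxygen O7. Next to C2 stands C4 with its one hydrogen. Next to C4 stands C9, the central ketene carbon, with O1 on it. In `C[C:6]#[CH:8]` the methyl group sits on C6, and C8 is the terminal carbon with a hydrogen on it. The whole step as drawn is `Fc1cc(F)cc([C:2]([CH:4]=[C:9]=[O:1])=[O:7])c1.C[C:6]#[CH:8]>>C[c:6]1[o:7][c:2](-c2cc(F)cc(F)c2)[cH:4][c:9](=[O:1])[cH:8]1`. As drawn, from left to right, this step is a [4+2] cycloaddition of an alpha-oxoketene with an alkyne to a 4H-pyran-4-one. Two bonds form, O7-C6 and C9-C8. O7 goes to C6 and C9 goes to C8, so the carbon with the methyl group ends up bonded to oxygen.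

Here is what the forecaster made of these groups. The forecaster reasoned that C9 would be the most electrophilic site. The forecaster reasoned that the terminal carbon C8 would be the more nucleophilic end and would reach C9. The methyl group should stabilize positive character on C6 once C8 had begun to bond, and the forecaster thought that O7 would then close onto C6. From this the forecaster concluded that C9-C8 would form well ahead of O7-C6. The forecaster expected one stage and no intermediate, since the oxygen closure would follow smoothly. The forecaster judged that the transition state would be central. The forecaster reasoned that the difluorophenyl ring would make the ketene more electrophilic, and it thought that an alkyne would be a poorer partner than an electron-rich alkene. The forecaster guessed a figure for the barrier from those two effects.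

Now I go to the calculation. The level is B3LYP-D3(BJ)/def2-SVP in the gas phase and the energies are given in electronic energy, unless something else is named; a barrier is counted from the complex of the two partners. By bond order is meant the Wiberg bond order in the IAO basis, by charge the IAO charge. The atoms to watch are O7 with C6, and C9 with C8. 2% into the stretch of the path in which the bonds change, the electronic energy at B3LYP-D3(BJ)/def2-SVP in the gas phase stands at 11.1 kcal/mol above the complex of the two partners; O7-C6 is 2.55 Å long (bond order 0.02), C9-C8 is 2.43 Å long (0.10). Where does the transition state lie? The transition state lies at 31% of the stretch of the path in which the bonds change. How far have the bond changes come at that spot? The blind forecast that the transition state would be central does not hold: judged by how far the bond changes have come at the transition state, 24% on average (under 40% early, over 60% late), the transition state is early; the per cent of the stretch says where it lies on the way, which is another measure. How high is the climb? The climb comes out as a barrier of 23.3 kcal/mol in electronic energy above the complex of the two partners at ωB97M-V/def2-TZVP//B3LYP-D3(BJ)/def2-SVP in the gas phase. Beside it stands a barrier of 17.2 kcal/mol in electronic energy above the complex of the two partners at B3LYP-D3(BJ)/def2-SVP in the gas phase. The blind forecast of 24.0 kcal/mol for the barrier in electronic energy above the complex of the two partners at B3LYP-D3(BJ)/def2-SVP in the gas phase came out 6.8 kcal/mol too high. Do O7-C6 and C9-C8 change together or one after the other? The blind forecast that C9-C8 would change before O7-C6 along the path holds: along the path C9-C8 changes before O7-C6. I put numbers on the two bonds. C9-C8 is half changed at 39% of the stretch of the path in which the bonds change. O7-C6 is half changed at 64% of that stretch. The blind forecast that the path would run in one stage holds: the path has a single stage. I return to O7 with C6, and C9 with C8. 100% into the stretch of the path in which the bonds change, the electronic energy at B3LYP-D3(BJ)/def2-SVP in the gas phase stands at 39.6 kcal/mol below the complex of the two partners; O7-C6 is 1.47 Å long (bond order 0.98), C9-C8 is 1.49 Å long (1.04). At 100% of that stretch the path is not yet at its end: the energy there lies 18.6 kcal/mol above the minimum at the product end of the path. The calculation gives a -58.2 kcal/mol reaction energy in electronic energy between the minima at the two ends of the path at B3LYP-D3(BJ)/def2-SVP in the gas phase.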